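Look at the two sides of this step: `C[C:1](C)=[O+:2][O-:3].CCC(=O)C1([SH:4])CC1>>CCC(=O)C1([S:4][C:1](C)(C)[O:2][OH:3])CC1`. As drawn, from left to right, this step is an addition of the S-H bond of a single thiol molecule across a carbonyl oxide, computed in the gas phase.

What sits at the reacting atoms? On the left you have two separate molecules. One is the carbonyl oxide: C1 carries two methyl groups and a double bond to O2, O2 bears the formal positive charge, and O3, joined to O2 by a single bond, bears the formal negative charge. The other is the thiol. Its S4 carries H4 and stands on a carbon of a three-membered ring; that same ring carbon also bears a propanoyl group, a ketone carbonyl with an ethyl group beyond it.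

And on the right? You have one molecule, with no formal charges. Which bonds are new there? C1-S4 forms, and O3-H4 forms. Which bond is gone? S4-H4 breaks: H4 passes from S4 to O3. C1-O2 drops to a single bond. Sulfur now links C1 to the ring carbon, and the chain from C1 runs through O2 and O3 to H4, a hydroperoxide group.

The geometries come from B3LYP-D3(BJ)/def2-SVP and stay the same at both levels; by reaction energy is meant the difference between the separate, relaxed molecules of the two sides; all energies are electronic energies in the gas phase. From B3LYP-D3(BJ)/def2-SVP to B3LYP-D3(BJ)/def2-TZVP this step's reaction energy goes from -41.2 kcal/mol to -34.9 kcal/mol: a shift of +6.3 kcal/mol. In this class, with 92 steps counted, the shift has its median at +6.0 kcal/mol; +5.2 kcal/mol to +7.4 kcal/mol holds eight of ten; this step is among those counted and lies inside that span. On a further step of the class, add 6.0 kcal/mol to its reaction energy at B3LYP-D3(BJ)/def2-SVP to estimate the one at B3LYP-D3(BJ)/def2-TZVP; 1.4 kcal/mol is the margin (how far that span reaches from its median); it is the shift's spread that the margin measures: how near either level comes to the true value is another matter. For this step the rule yields -41.2 kcal/mol plus 6.0 kcal/mol, that is -35.2 kcal/mol; at B3LYP-D3(BJ)/def2-TZVP the calculation gives -34.9 kcal/mol, a gap of 0.3 kcal/mol, inside the margin; the rule aside, 6.3 kcal/mol separates the value at B3LYP-D3(BJ)/def2-SVP from the value at B3LYP-D3(BJ)/def2-TZVP.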